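A: The step is `FC(F)(F)c1ccc(/[N:6]=[CH:7]/[CH:5]=[CH:2]\[CH3:1])cc1>>FC(F)(F)c1ccc([NH:6]/[CH:7]=[CH:5]\[CH:2]=[CH2:1])cc1`, and the drawing names what has to happen at the hydrogen: H1-N6 forms and H1-C1 breaks.

B: And the chain between C1 and N6?

A: Read from the two structures, C1-C2 rises to a double bond and C5-C7 rises to a double bond. C2-C5 drops to a single bond, and C7-N6 drops to a single bond. The ring with its trifluoromethyl group is drawn alike on both sides.

B: What class of step is this?

A: As drawn, from left to right, this step is a [1,5] sigmatropic shift of hydrogen from a methyl group, cis to the imine carbon and facing the lone pair of nitrogen, to the nitrogen of a 1-azadiene, giving a dienamine.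

B: Where do the structures come from?

A: The saddle point and the minima on both sides were optimised at B3LYP-D3(BJ)/def2-SVP. Every other level here is a single point on those structures.

B: Then two questions are open. How high is the saddle point, and where does the product lie?

A: The setting, unless another is named: electronic energy, B3LYP-D3(BJ)/def2-SVP, the gas phase, with a barrier measured from the reactant at its lowest located minimum. For the saddle point, the calculation arrives at a barrier that comes to 24.9 kcal/mol above the reactant at its lowest located minimum, in electronic energy at B3LYP-D3(BJ)/def2-SVP in the gas phase. The two ends of the step are separated by a reaction energy that comes to -1.4 kcal/mol between the reactant and the product, each at its lowest located minimum, in electronic energy at B3LYP-D3(BJ)/def2-SVP in the gas phase.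

B: Now keep the functional and change the basis set. What comes out for the saddle point?

A: The single points yield a barrier that comes to 28.7 kcal/mol above the reactant at its lowest located minimum, in electronic energy at B3LYP-D3(BJ)/6-31G(d)//B3LYP-D3(BJ)/def2-SVP in the gas phase. For the two ends, they yield a reaction energy that comes to 3.5 kcal/mol between the reactant and the product, each at its lowest located minimum, in electronic energy at B3LYP-D3(BJ)/6-31G(d)//B3LYP-D3(BJ)/def2-SVP in the gas phase. With B3LYP-D3(BJ)/def2-SVP as the reference, B3LYP-D3(BJ)/6-31G(d)//B3LYP-D3(BJ)/def2-SVP gives a barrier, counted from the reactant at its lowest located minimum, that is 3.8 kcal/mol higher, in electronic energy in the gas phase.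

B: Next, a different functional. What does M06-2X/def2-TZVP make of this saddle point?

A: It yields a barrier that comes to 27.6 kcal/mol above the reactant at its lowest located minimum, in electronic energy at M06-2X/def2-TZVP//B3LYP-D3(BJ)/def2-SVP in the gas phase. The two ends come out with a reaction energy that comes to -1.8 kcal/mol between the reactant and the product, each at its lowest located minimum, in electronic energy at M06-2X/def2-TZVP//B3LYP-D3(BJ)/def2-SVP in the gas phase. With B3LYP-D3(BJ)/def2-SVP as the reference, M06-2X/def2-TZVP//B3LYP-D3(BJ)/def2-SVP gives a barrier, counted from the reactant at its lowest located minimum, that is 2.7 kcal/mol higher, in electronic energy in the gas phase.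

B: And the remaining level, ωB97M-V/def2-TZVP?

A: There the saddle point has a barrier that comes to 28.6 kcal/mol above the reactant at its lowest located minimum, in electronic energy at ωB97M-V/def2-TZVP//B3LYP-D3(BJ)/def2-SVP in the gas phase. The two ends show a reaction energy that comes to 0.1 kcal/mol between the reactant and the product, each at its lowest located minimum, in electronic energy at ωB97M-V/def2-TZVP//B3LYP-D3(BJ)/def2-SVP in the gas phase. With B3LYP-D3(BJ)/def2-SVP as the reference, ωB97M-V/def2-TZVP//B3LYP-D3(BJ)/def2-SVP gives a barrier, counted from the reactant at its lowest located minimum, that is 3.7 kcal/mol higher, in electronic energy in the gas phase.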